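In the reactant `C[CH:6]([CH3:2])[S@@:7](C)=[N:4]C(=O)C1CC1`, S7 carries a methyl group and an isopropyl group, and it is doubly bonded to N4. N4 bears an acyl group whose carbonyl carbon is joined to a cyclopropane ring. C6 is the central carbon of the isopropyl group and is bonded to S7; C2 is one of its two methyl carbons and carries H2. The reaction as drawn is `C[CH:6]([CH3:2])[S@@:7](C)=[N:4]C(=O)C1CC1>>C[CH:6]=[CH2:2].C[S:7][NH:4]C(=O)C1CC1`. H2-N4 forms, H2-C2 breaks and C6-S7 breaks, N4-S7 drops to a single bond, and C2-C6 rises to a double bond. In `C[S:7][NH:4]C(=O)C1CC1`, S7 keeps its methyl group and its bond to N4, which now also carries the former H2. The step drawn here, read from left to right, is a syn elimination of a sulfilimine over five centres, the nitrogen taking the beta hydrogen, giving an alkene and a sulfenamide. By bond order is meant the Wiberg bond order in the IAO basis, by charge the IAO charge.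

The forecaster reasoned that N4 would act as an internal base, pulling H2 from C2 through the negative character of the sulfur-nitrogen bond. The forecaster expected the acyl group on N4 to lower its basicity and raise the barrier somewhat. It judged that an acylated base removing a primary hydrogen would give a barrier in the range of sulfoxide eliminations. The forecaster argued that the strongly polarized sulfur-nitrogen unit would make the proton transfer run ahead, so H2-N4 should form before C6-S7 breaks. It pictured a transition state with the proton largely transferred and C6-S7 mostly intact, and it concluded that the position would be central. The forecaster reasoned that the proton transfer and the carbon-sulfur cleavage would be sequential enough to read as two stages through one saddle.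

Energies are given in electronic energy at B3LYP-D3(BJ)/def2-SVP in the gas phase and a barrier is counted from the minimum at the reactant end of the path, unless something else is named. The atoms to follow are H2, C6 and S7: the point at 51% of the stretch of the path in which the bonds change has an electronic energy at B3LYP-D3(BJ)/def2-SVP in the gas phase of 20.2 kcal/mol above the minimum at the reactant end of the path, with 1.66 Å for H2-N4 (bond order 0.17), 1.15 Å for H2-C2 (0.75), 2.32 Å for C6-S7 (0.60). Where does the transition state lie? 62% of the stretch of the path in which the bonds change lies before the transition state. The blind forecast that the transition state would be central holds: at the transition state the three forming and breaking bonds stand, on average, at 45% of their change in bond order; under 40% counts as early and over 60% as late, so it is central; the per cent of the stretch measures something else, the place on the way. The climb comes out as a barrier of 33.5 kcal/mol at ωB97M-V/def2-TZVP//B3LYP-D3(BJ)/def2-SVP in the gas phase, in electronic energy, above the minimum at the reactant end of the path. On the path's own profile it is a barrier of 22.3 kcal/mol at B3LYP-D3(BJ)/def2-SVP in the gas phase, in electronic energy, above the minimum at the reactant end of the path. The blind forecast of 32.0 kcal/mol for the barrier in electronic energy above the minimum at the reactant end of the path at B3LYP-D3(BJ)/def2-SVP in the gas phase turned out 9.7 kcal/mol too high.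

How do the two bonds to H2 move along the path? Along the path H2-C2 and H2-N4 change together. As for the sequence of bond changes, the blind forecast that H2-N4 would change before C6-S7 along the path has the numbers leaning against it: the bond orders at the point before the transition state put C6-S7 ahead, though not by enough on every measure for a firm call. What of the overall shape of the path? The forecast that the path would run in two stages does not hold: along the path the bonds change in one stage.

Then H2-N4, H2-C2 and C6-S7 can be read once again: the point at 96% of the stretch of the path in which the bonds change has an electronic energy at B3LYP-D3(BJ)/def2-SVP in the gas phase of 1.3 kcal/mol above the minimum at the reactant end of the path, with 1.03 Å for H2-N4 (bond order 0.83), 1.96 Å for H2-C2 (0.06), 2.70 Å for C6-S7 (0.09). The path goes on beyond the point at 96% of that stretch: the energy there is still 9.9 kcal/mol above the minimum at the product end of the path. The step closes with a reaction energy of -8.6 kcal/mol at B3LYP-D3(BJ)/def2-SVP in the gas phase, in electronic energy, between the minima at the two ends of the path.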